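`c1cc([C+]([CH:2]=[CH2:1])[CH:6]=[CH2:5])co1>>c1cc(C2=[CH:6][CH2:5][CH2:1][CH+:2]2)co1`

`CC(C)(C)[C+]([CH:2]=[CH2:1])[CH:6]=[CH2:5]>>CC(C)(C)C1=[CH:6][CH2:5][CH2:1][CH+:2]1`

The two reactions drawn here belong to one class: read from left to right, each is a 4 pi electrocyclic ring closure of a pentadienyl cation.

The one change between the two structures is the group on the central carbon of the cation: a furan ring in the 3-furyl member, a tert-butyl group in the tert-butyl member. Everything else in the two reactants is drawn alike. Each holds an open chain of five carbons, C1, C2, the unlabelled central carbon, C6 and C5, with the formal positive charge on the central carbon and a vinyl arm on either side of it: C2 carries the terminal methylene carbon C1, and C6 carries the terminal methylene carbon C5. In both reactions the chain ends meet: C1-C5 forms, and no bond is drawn as breaking. C1-C2 drops to a single bond. C6-C5 drops to a single bond. The changed group stands on neither C1 nor C5; its carbon of attachment is bonded to C2 and C6, two bonds from each end of the new bond. The furan ring and the tert-butyl group keep their bonds as drawn. The products are five-membered carbocycles, with a double bond from the group-bearing carbon to C6 and the formal positive charge on C2.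

Either member's barrier starts from the reactant at its lowest located minimum; the kind of energy and the medium stay the same throughout: electronic energy, in the gas phase; at 1.0 kcal/mol or less a gap counts as too close to call; one set of geometries, from B3LYP-D3(BJ)/def2-SVP, serves both levels.

At B3LYP-D3(BJ)/def2-SVP, the 3-furyl member has a barrier of 16.1 kcal/mol and the tert-butyl member one of 7.8 kcal/mol; the gap is 8.3 kcal/mol, and the lower barrier is the tert-butyl member's.

The barriers at ωB97M-V/def2-TZVP are 14.3 kcal/mol for the 3-furyl member and 6.7 kcal/mol for the tert-butyl member: the tert-butyl member has the lower barrier, by 7.6 kcal/mol.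

With the change of level the 3-furyl member's barrier moves by -1.8 kcal/mol and the tert-butyl member's by -1.1 kcal/mol; the gap between the two, counted as the tert-butyl member's barrier less the 3-furyl member's, changes from -8.3 kcal/mol to -7.6 kcal/mol, by 0.7 kcal/mol.

Among 44 counted pairs that 31 reactions of the class form, barriers move by 1.8 kcal/mol in the median, gaps by 1.3 kcal/mol, each taken without its sign; in eight of ten pairs the gap moves by 1.9 kcal/mol at most; 39 of the pairs have a gap that is called at B3LYP-D3(BJ)/def2-SVP: at ωB97M-V/def2-TZVP the order is kept in 34 of these, turned round in none and too close to call in 5; the count takes in this pair too.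

Turning to a further pair of the class, the gap at ωB97M-V/def2-TZVP is estimated as the gap at B3LYP-D3(BJ)/def2-SVP, plus or minus 1.9 kcal/mol in eight cases of ten; a barrier by itself moves by 1.8 kcal/mol in the median, more than a gap (1.3 kcal/mol) but less than twice as far; these numbers leave aside how near either level comes to the truth.

This pair's gap moves by 0.7 kcal/mol, within the allowance of 1.9 kcal/mol; the tert-butyl member has the lower barrier at B3LYP-D3(BJ)/def2-SVP and at ωB97M-V/def2-TZVP alike: the order holds.

How often such an estimate holds was counted on some computed cases of the class; for further cases it may hold less often.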